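`[Rh+2:6]<-1<-2<-3<-4(<-[cH]5[cH-]4[cH]1[cH]2[cH]53)([O:5]C(C)=[O:2])<-[n:4]1c(N(C)c2ccccc2)nccc1-c1ccnc[cH:3]1`

The pyrimidine ring stays on the metal through N4 on both sides, with its methyl(phenyl)amino group on the carbon between the two ring nitrogens and the pyridine ring on the carbon beside N4. Here is the step I have to read: `[Rh+2:6]<-1<-2<-3<-4(<-[cH]5[cH-]4[cH]1[cH]2[cH]53)([O:5]C(C)=[O:2])<-[n:4]1c(N(C)c2ccccc2)nccc1-c1ccnc[cH:3]1>>[Rh+2:6]<-1<-2<-3<-45(<-[O:5]=C(C)[OH:2])(<-[cH-]6[cH]1[cH]2[cH]4[cH]63)<-[n:4]1c(-c2ccnc[c:3]25)ccnc1N(C)c1ccccc1`

Both energies and geometries were taken from a neural network potential named OrbMol v2. I start with the metal. At the start Rh6 holds cyclopentadienyl and acetate. O5 is the carboxylate oxygen on the metal, O2 is its outer oxygen, and H3 sits on C3 of the pyridine ring. Now I look for the atoms that move. As drawn, Rh6-C3 and H3-O2 form, and C3-H3 breaks. What happens here is a metalation of an aromatic carbon by rhodium, with the proton passed to a bound carboxylate. I trace the new ring at the end: Rh6, N4, two carbons and C3 make five members.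

The drawing leaves me some questions. How far is C3 from the metal before H3 moves? How far has H3 travelled at the transition state, and does its path run straight? Do O5 and N4 stay in place on the metal? What does the climb cost, and where does the end lie?

Though it is not drawn, at the start C3 is in contact with Rh6. At the transition state Rh6-C3 stands at 2.20 Å; it is 2.51 Å before the step and 2.01 Å after the step. I turn to the hydrogen. C3-H3 moves from 1.08 Å before the step to 1.25 Å at the transition state. At the saddle point H3-O2 is 1.40 Å, after the step 0.98 Å. The angle C3-H3-O2 is 170° at the transition state. Then I check the atoms that stay on the metal. Rh6-O5 passes from 2.04 Å before the step to 2.07 Å in the transition structure and to 2.14 Å after the step. Rh6-N4 passes from 2.16 Å through 2.15 Å in the transition state to 2.14 Å. I also read the angles around Rh6. The angle O5-Rh6-C3 measures 94° at the saddle. The angle N4-Rh6-C3 goes from 77° at the transition state to 79° after the step.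

Now I want the energies. OrbMol v2 imitates ωB97M-V/def2-TZVPD, and a small network trained at this level on like steps corrected its electronic energies. The complex is a cation with one charge, taken without a counterion. Counting starts at the starting form, in gas-phase electronic energy. The climb to the saddle point costs an activation barrier of 6.6 kcal/mol. One starting conformer lies behind the barrier. Opening the carboxylate chelate comes before this step and is not in the barrier. Zero-point energy is missing from the electronic energies, and a hydrogen moves in this step. I go on to the last point. The end lies 18.6 kcal/mol below the start. From that end I read a barrier of 25.2 kcal/mol for the way back.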